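Start with the groups that sit on the reacting atoms, and keep this drawing in front of you: `[CH:7]#[N+:1][O-:4].COC(=O)[C:3]#[C:2]C(C)(C)C>>COC(=O)[c:3]1[cH:7][n:1][o:4][c:2]1C(C)(C)C`. The step drawn here, read from left to right, is a 1,3-dipolar cycloaddition of a nitrile oxide to an alkyne.

What do you have on the left? The smaller molecule, `[CH:7]#[N+:1][O-:4]`, is a chain of three heavy atoms: C7, N1 and O4. C7 carries one hydrogen and nothing else. N1 carries the formal plus charge and O4 the formal minus charge. C7-N1 is drawn as a triple bond and N1-O4 as a single bond.

And the partner? In `COC(=O)[C:3]#[C:2]C(C)(C)C`, the alkyne, C3-C2 is the triple bond. What sits on its two ends? C3 carries a methyl ester group, attached through the carbonyl carbon. C2 carries a tert-butyl group, attached through its quaternary carbon. Neither alkyne carbon bears a hydrogen.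

Which atoms meet? The labels tell you. Two bonds form: C7-C3 and O4-C2. So the hydrogen-bearing carbon of the nitrile oxide joins the carbon with the ester group, and the oxygen joins the carbon with the tert-butyl group.

What becomes of the bonds already there? Write the product with alternating bonds and you can read them off: C7-N1 drops to a double bond, and C3-C2 drops to a double bond. N1 and O4 remain bonded to each other. At the saddle point, C7, N1, O4, C2 and C3 form a ring of five atoms.

What is new in the product, `COC(=O)[c:3]1[cH:7][n:1][o:4][c:2]1C(C)(C)C`? It is a single ring of five atoms, with the nitrogen and the oxygen as neighbours and the formal charges gone. In that ring, C7 bears its hydrogen, C3 the ester group and C2 the tert-butyl group.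

Counted from the separated molecules; in this class two molecules meet at the saddle point; all at B3LYP-D3(BJ)/def2-SVP, geometries and harmonic frequencies too, as ideal gases at 298.15 K and 1 atm each. A Gibbs free energy of activation adds to the electronic barrier the changes in zero-point energy, thermal enthalpy and, times minus the temperature, entropy. A correction of +13.4 kcal/mol leads from 8.4 kcal/mol in electronic energy to 21.8 kcal/mol in free energy. The entropy term alone comes to +13.2 kcal/mol: at the saddle point two molecules move as one unit, and free motion has turned into vibration. In the 118 reactions counted for this class the median correction is +13.4 kcal/mol, four in five from +11.8 kcal/mol to +15.2 kcal/mol; here it lies inside that range. For a further reaction of the class: its electronic barrier plus 13.4 kcal/mol, margin 1.8 kcal/mol: enough in at least four of five counted reactions. Here: 21.8 kcal/mol by the sum, 21.8 kcal/mol by the calculation: 0.0 kcal/mol apart, inside the margin.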